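Start with the groups on the reacting atoms in `[H]/N=[C:1](/N/C(=N/[H])[C:6](O)=[O:2])[O:5]C>>[H]/N=[C:1]1/N/C(=N/[H])[C:6](O)([O:5]C)[O:2]1`: C1 carries the methoxy oxygen O5, an imine nitrogen with its hydrogen, and a linking nitrogen with one hydrogen, while C6 is the carbon of a carboxylic acid, with the doubly bonded O2 and a hydroxyl group. The steps of one class all share one pattern of changing bonds between the same elements; in this step two carbon-oxygen bonds form, a carbon-oxygen bond breaks and a carbon-oxygen double bond becomes a single bond; the members are steps that start from one molecule, taken from two public data sets and computed anew. For the class it counts which bonds change and which of them share an atom, nothing else in the molecule; no member has more than 10 non-hydrogen atoms.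

What joins C1 to C6 in the reactant, `[H]/N=[C:1](/N/C(=N/[H])[C:6](=[O:2])O)[O:5]C`? You find a chain of two atoms: the linking nitrogen and a carbon that bears a second imine nitrogen with its hydrogen. That carbon is bonded directly to C6. Now take O5, which has its methyl group on one side and C1 on the other. C1-O5 breaks and C6-O5 forms, and the methyl group stays on O5. And what becomes of O2? C6-O2 drops to a single bond, and C1-O2 forms as a new bond. Four atoms carry these changes, C1, O5, C6 and O2, and at the saddle point these reacting atoms form a ring of four atoms.

What is new in the product, `[H]/N=[C:1]1/N/C(=N/[H])[C:6](O)([O:5]C)[O:2]1`? You now have a ring of five atoms with O2 as its one oxygen, closed through C1 and C6 over that chain of two atoms. C6 now bears the hydroxyl group, O5 with its methyl group, and O2, and C1 bears O2 in place of O5.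

Gas phase, electronic energies, barriers from the minimum at the reactant end of the path; the geometries come from B3LYP-D3(BJ)/def2-SVP. From M06-2X/def2-TZVP to ωB97M-V/def2-TZVP this step's barrier goes from 64.4 kcal/mol to 61.2 kcal/mol: by -3.2 kcal/mol. That move has a median of -3.0 kcal/mol in its class (72 steps computed alike) and runs from -3.9 kcal/mol to -2.4 kcal/mol in eight of ten: this step lies inside that span. An estimate for a next step of the class computed alike: its barrier at M06-2X/def2-TZVP and the class's median on top, 0.9 kcal/mol either way, for the barrier at ωB97M-V/def2-TZVP; eight of ten or more of the counted steps bear that out. With nothing added this step's barriers at M06-2X/def2-TZVP and at ωB97M-V/def2-TZVP lie 3.2 kcal/mol apart; adding the median gives 61.4 kcal/mol and leaves 0.2 kcal/mol: within the allowance. The 72 steps counted include this step.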